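A: The step as drawn is `CCOc1cccc([C:4]2=[CH:7][C:9](=[O:2])[C:1](=[O:5])[O:10]2)c1>>CCOc1cccc([C:4]([CH:7]=[C:9]=[O:2])=[O:10])c1.[C-:1]#[O+:5]`.

B: Which groups sit on the reacting atoms?

A: C4 carries the aryl ring, a benzene ring with an ethoxy group meta to the point of attachment. C4 is also bonded to O10 and, through a double bond, to C7. C7 carries a hydrogen and nothing else beyond its ring neighbours.

B: How large is the ring?

A: It has five atoms: C4, C7, C9, C1 and O10.

B: And the two exocyclic oxygens?

A: C9 bears O2 as a ketone. C1 bears O5 and is bonded to O10, so C1 is the carbonyl carbon of a cyclic ester. The C1-C9 bond joins these two carbonyl carbons directly.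

B: What leaves the ring?

A: C1 and O5 leave as carbon monoxide, drawn with a formal minus on C1 and a formal plus on O5. C1 has to part from both of its ring neighbours, so O10-C1 breaks and C1-C9 breaks. Those two bonds break, and no bond forms.

B: What becomes of the atoms left behind?

A: O10 stays on C4, and O10-C4 rises to a double bond, giving a ketone that bears the aryl ring. C7-C4 drops to a single bond. C9-C7 rises to a double bond. C9 still bears O2, so the open chain ends in a ketene.

B: So the organic product is the acyl ketene `CCOc1cccc(C(=O)C=C=O)c1`, and its partner is `[C-]#[O+]`. How high is the climb to get there?

A: Energies are electronic, at B3LYP-D3(BJ)/def2-SVP; the barrier is counted from the minimum at the reactant end of the path; each number in a solvent rests on single points at the gas-phase geometries and is set against the gas phase; 0.5 kcal/mol or less counts as about the same.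

B: Take the path that starts from the closed ring `CCOc1cccc(C2=CC(=O)C(=O)O2)c1`.

A: The calculation gives a barrier of 28.6 kcal/mol in the gas phase.

B: Acetonitrile raises the barrier by 3.4 kcal/mol in the conductor-like model and raises it by 4.6 kcal/mol in SMD.

A: Toluene raises the barrier by 1.8 kcal/mol in the conductor-like model and raises it by 3.0 kcal/mol in SMD.

B: Acetonitrile leaves the barrier 1.6 kcal/mol above where toluene leaves it, both in the conductor-like model.

A: The charges are IAO charges.

B: The labelled atoms as drawn are the ring atoms C4, C7, C9, C1 and O10 with the carbonyl oxygens O2 and O5, and at them O10-C1 and C1-C9 break, O10-C4 rises to a double bond, C9-C7 rises to a double bond, C7-C4 drops to a single bond, and C1-O5 goes from double to triple as drawn.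

A: Signs aside, the labelled atoms bear about as much charge at the transition state as at the reactant end of the path.

B: In every 100 steps computed alike whose labelled atoms bear about as much charge, signs aside, at the transition state, acetonitrile in the conductor-like model lowers the barrier in 46, raises it in 18 and leaves it about the same in 36: this step belongs to the 18 with the higher barrier; in SMD acetonitrile raises this step's barrier.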